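On the board we draw the step as `CC(C)(C[OH:3])S(=O)(=O)c1c(Cl)ccc(NC(=O)N[C@@H]2CCC=C2Cl)c1O.CC(C)[C:2](=O)[n+:5]1ccc(N2CCCC2)cc1.CC(C)C(=O)[O-:6]>>CC(C)[C:2](=O)[O:3]CC(C)(C)S(=O)(=O)c1c(Cl)ccc(NC(=O)N[C@@H]2CCC=C2Cl)c1O.CC(C)C(=O)[OH:6].c1c[n:5]ccc1N1CCCC1`. On the left we write the substrate, whose hydroxyl oxygen O3 carries H3 and is bonded to a methylene group. That methylene is joined to a carbon with two methyl groups and a sulfonyl group. Next to it we write the isobutyryl pyrrolidinopyridinium, where the carbonyl carbon C2 is bonded to the ring nitrogen N5, the atom with the formal positive charge. The isobutyrate completes the left side, and its oxygen O6 has the formal negative charge. On the right, C2 is bonded to O3 in an ester, the former H3 is bonded to O6 in isobutyric acid, and N5 is a neutral pyridine nitrogen. So O3-C2 forms and H3-O6 forms, while C2-N5 breaks and O3-H3 breaks.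

What happens here is an acyl transfer from an acyl pyridinium ion to an alcohol, with a carboxylate taking the proton.

The forecaster was given the structures, the changing bonds, the method and what was asked, but no number. The forecaster reasoned that a neutral alcohol is a weak nucleophile, so removal of the proton should advance along with O3-C2 formation. The forecaster reasoned that a bare carboxylate should be a strong base, and that H3 should move toward O6. The forecaster expected O3-H3 to be stretched at the saddle point with the proton roughly centred. For C2-N5 the forecaster judged the reactant bond long and weak. Pyramidalisation at C2 should stretch it further, and the pyridine should leave easily once oxyanion character builds. The forecaster expected that bond to be partly broken at the saddle point and short of dissociation. The forecaster argued that a highly electrophilic acyl pyridinium and a base in place should keep the barrier down. The branched isobutyryl group and the carbon next to the hydroxyl should add some cost, and the tight ion pair would have to reorganise.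

Now we turn to the calculation. The structures and energies are those of OrbMol v2, which is a neural network potential. The potential approximates ωB97M-V with def2-TZVPD. Electronic energies were corrected by a small network taught on like steps at the potential's target DFT level. The zero is the minimum on the reactant side, with gas-phase electronic energy; at the reactant end the molecules lie together as a single complex. The balance of the whole step comes to a -7.8 kcal/mol reaction energy from start to end of the path, where the products lie together as one complex. How high is the climb? The calculation puts the step at a 23.7 kcal/mol barrier, and the blind forecast of 10.0 kcal/mol for the barrier turned out 13.7 kcal/mol too low. One conformer and arrangement of the partners was followed, and a lower one is not ruled out.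

Next we look at the new bonds. At the transition state we find O3-C2 of length 2.10 Å at the saddle and H3-O6 at 1.29 Å at the saddle. The products carry O3-C2 at 1.37 Å at the product end and H3-O6 at 0.98 Å at the end of the path. We also want bond orders, and the Wiberg bond orders stem from GFN2-xTB. The saddle point shows a bond order of 0.24 for O3-C2 at the saddle point and a bond order of 0.33 for H3-O6.

Now the bond to the pyridine nitrogen. Here the saddle point carries a bond order of 0.84 for C2-N5. The reactant has a C2-N5 separation of 1.44 Å at the reactant end of the path, and the saddle point shows a C2-N5 distance of 1.52 Å at the saddle. The guess of 1.80 Å for C2-N5 proved 0.28 Å too long.

That leaves the bond between the hydroxyl oxygen and its hydrogen. The saddle point gives it a bond order of 0.50 for O3-H3. The reactant has O3-H3 of length 1.05 Å at the path's reactant end, and the saddle point shows an O3-H3 separation of 1.13 Å in the transition structure. The forecast of 1.20 Å for O3-H3 was 0.07 Å too long. Zero-point energy is not part of the electronic energies, and a hydrogen moves in this step. A hydrogen bond that is not drawn joins a hydroxyl hydrogen of the substrate that stays on its atom to O3 at the start. The path ends with the pyridine off the carbon, and a shallow adduct in between cannot be ruled out at the reference level.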